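The forecaster had before it only the drawn structures, the two bonds that change, and the kind of calculation that was to be done; it had no energy, no geometry and no bond order. The reactant is `CC(C)(O)C[CH2:1][C:8]#[N:2]` and the product is `CC(C)(O)C[CH2:1][N+:2]#[C-:8]`. The methylene carbon C1 is bonded to the cyano carbon C8 in the reactant and to the nitrogen N2 in the product. C1-C8 breaks and C1-N2 forms, while C8 and N2 stay joined to each other on both sides of the arrow. The rest of the molecule, a further methylene group and a carbon that bears two methyl groups and a hydroxyl group, is drawn the same in both structures.

The forecaster pictured C1 sliding along the cyano group and bridging C8 and N2 on the way. It reasoned that the tertiary alcohol and its chain would be too remote to help the migrating carbon, so that the step should behave like that of a plain alkyl nitrile. The forecaster argued that the bridging carbon would be only weakly bonded to both ends at the saddle point and that the cyano group would have to bend to accept it. From this it expected a costly climb, of the kind that belongs to thermally demanding unimolecular rearrangements. The forecaster thought that the bridged arrangement should lie close to the middle of the migration, and its guess for the position of the transition state was central. For the geometry it expected the breaking bond to be stretched beyond an ordinary single bond. The forming bond should come out the shorter of the two, the forecaster reasoned, because nitrogen is the smaller atom.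

The geometry comes first. In the optimised reactant the bond that has to go is found as C1-C8 at 1.46 Å at the reactant end of the path. At the saddle point the same bond appears as C1-C8 at 1.81 Å at the transition state. On this distance, the forecast of 2.02 Å for C1-C8 was 0.21 Å too long. The other contact of the migrating carbon is C1-N2 at 1.86 Å, and it ends as C1-N2 at 1.42 Å at the product end of the path. The blind forecast of 1.92 Å for C1-N2 at the transition state was 0.06 Å too long, which counts as a hit.

The cost of reaching this bridged structure is the next question. Throughout, energies are given in electronic energy at ωB97M-V/def2-TZVP//B3LYP-D3(BJ)/def2-SVP in the gas phase, unless something else is named, and a barrier is counted from the minimum at the reactant end of the path. The calculation finds a barrier of 58.5 kcal/mol in electronic energy above the minimum at the reactant end of the path at ωB97M-V/def2-TZVP//B3LYP-D3(BJ)/def2-SVP in the gas phase. Concerning that height, the blind forecast of 75.0 kcal/mol for the barrier in electronic energy above the minimum at the reactant end of the path at ωB97M-V/def2-TZVP//B3LYP-D3(BJ)/def2-SVP in the gas phase was 16.5 kcal/mol too high. The isocyanide end of the path is reached with a reaction energy in electronic energy between the minima at the two ends of the path at ωB97M-V/def2-TZVP//B3LYP-D3(BJ)/def2-SVP in the gas phase that comes to 20.8 kcal/mol, and the path has a single stage.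

What remains is where along the migration the saddle point lies, and this is read from the bonding around C1. Here by bond order is meant the Wiberg bond order in the IAO basis, by charge the IAO charge, at B3LYP-D3(BJ)/def2-SVP. The computed structure has a C1-C8 bond order of 0.54 at the transition state and a C1-N2 bond order of 0.45. Set against the end points of each bond, C1-C8 has made 51% of its change in bond order, and C1-N2 has made 43% of its change in bond order. For the pair, the two forming and breaking bonds have made 47% of their change in bond order on average. As to the position of the saddle point, the blind forecast that the transition state would be central holds: this is a central transition state.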